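Put yourself in the forecaster's seat. What did it have in front of it? The structures, the bonds that change, the level, the medium and the question. What did it lack? Every number of the calculation. You start from the same drawing: `[N-:4]=[N+:9]=[O:1].C1COC(C[C:7]#[CH:2])O1>>C1COC(C[c:7]2[n:4][n:9][o:1][cH:2]2)O1`.

The step drawn here, read from left to right, is a 1,3-dipolar cycloaddition of nitrous oxide to an alkyne.

Partner A is `[N-:4]=[N+:9]=[O:1]`, which bears O1, N4 and N9, and partner B is `[CH:2]#[C:7]CC1OCCO1`, which bears C2 and C7. Read the labels with me. In partner A the chain runs N4, N9, O1, with N9 in the middle. In partner B, C2 is the terminal carbon of the triple bond and carries its hydrogen. C7 is the internal carbon, joined to a methylene group that leads on to a five-membered ring with two oxygens in it. Two bonds are drawn to form, O1-C2 and N4-C7, and they close a new five-membered ring.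

How high would you put the barrier? The forecaster reasoned that nitrous oxide would be a reluctant dipole. It reasoned that the linear molecule would have to bend strongly, at a real cost in energy. The forecaster judged that the saturated substituent on the alkyne would offer no meaningful electronic help. The forecaster concluded that the barrier would be of the order found for unactivated small dipoles meeting unactivated alkynes.

And the two new bonds? The forecaster thought that N4 would be the better bond former and O1 a poor one. It expected a tighter contact at N4-C7 and a looser one at O1-C2. What of the place of the transition state on the path? The forecaster argued that a strongly exothermic reaction would be set against considerable distortion of both partners. That balance should put the transition state midway, neither early nor late.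

Now to the calculation, and to its ground rules: unless something else is named, an energy here is an electronic energy at ωB97M-V/def2-TZVP on geometries from B3LYP-D3(BJ)/def2-SVP in the gas phase and a barrier is counted from the separated molecules. The saddle point has a single imaginary frequency of 485i cm-1. Along the path the bonds change in one stage.

How high is the climb? A first figure comes to a barrier of 23.6 kcal/mol in electronic energy above the separated molecules at B3LYP-D3(BJ)/def2-SVP in the gas phase. The second figure comes to a barrier of 28.6 kcal/mol in electronic energy above the separated molecules at ωB97M-V/def2-TZVP//B3LYP-D3(BJ)/def2-SVP in the gas phase. The blind forecast of 28.0 kcal/mol for the barrier in electronic energy above the separated molecules at ωB97M-V/def2-TZVP//B3LYP-D3(BJ)/def2-SVP in the gas phase proved 0.6 kcal/mol too low, which counts as a hit. Across the whole step the calculation has a reaction energy of -46.2 kcal/mol in electronic energy between the separate, relaxed molecules of the two sides at ωB97M-V/def2-TZVP//B3LYP-D3(BJ)/def2-SVP in the gas phase.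

What does each partner pay at the saddle point? Partner A needs 30.1 kcal/mol of electronic energy to distort partner A into its transition-state shape at B3LYP-D3(BJ)/def2-SVP in the gas phase. Partner B needs 9.2 kcal/mol of electronic energy to distort partner B into its transition-state shape at B3LYP-D3(BJ)/def2-SVP in the gas phase. Set against those comes an electronic interaction energy of -15.8 kcal/mol between the two distorted partners at the transition state at B3LYP-D3(BJ)/def2-SVP in the gas phase. And the frontier orbitals? The gap from the HOMO of partner A to the LUMO of partner B at B3LYP-D3(BJ)/def2-SVP, 10.4 eV, is larger than the gap from the HOMO of partner B to the LUMO of partner A at B3LYP-D3(BJ)/def2-SVP, 6.6 eV.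

Now look at the geometry of the two new bonds. Take the oxygen end: the optimised structure has O1-C2 measuring 2.12 Å at the transition state. The forecast of 2.35 Å for O1-C2 proved 0.23 Å too long. At the nitrogen end, the same structure has N4-C7 measuring 2.05 Å. The forecast of 2.15 Å for N4-C7 proved 0.10 Å too long, which counts as a hit. The finished ring has O1-C2 measuring 1.33 Å at the product end of the path and N4-C7 measuring 1.38 Å.

How far have the electrons gone at the saddle point? For this question, by bond order is meant the Wiberg bond order in the IAO basis, by charge the IAO charge, at B3LYP-D3(BJ)/def2-SVP. Partner B has given up 0.10 e of charge at the transition state, and partner A has taken up 0.10 e of charge at the transition state. The new bonds show a bond order of 0.29 for O1-C2 at the transition state and a bond order of 0.37 for N4-C7. The bonds inside the partners show a bond order of 1.43 for O1-N9, a bond order of 2.13 for N9-N4 and a bond order of 2.48 for C2-C7. In terms of progress, the two forming bonds have made 27% of their change in bond order on average, and the calculation gives a synchronicity of 0.91 at the transition state. The blind forecast that the transition state would be central does not hold: this is an early transition state.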